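Start from the drawn structures. Partner A is `[CH2-:3]/[NH+:6]=[CH:7]/C`, which bears C3, N6 and C7, and partner B is `[CH3:4]O`, which bears C4 and H4. In partner A the nitrogen N6 sits in the middle and bears the formal positive charge and one hydrogen. On one side it has the methylene end C3 with the formal negative charge, on the other side the carbon C7, drawn with a double bond to N6 and bearing a methyl group and one hydrogen. In partner B the carbon C4 bears the hydroxyl group and three hydrogens, one of them H4.

What has to happen: C4-C3 forms, C7-H4 forms, and C4-H4 breaks. The product is `C[CH2:7][NH:6][CH2:3][CH2:4]O`, a neutral amine with the hydroxyl group still on C4. The reacting atoms C3, N6, C7, H4 and C4 close a ring of five atoms at the transition state.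

Now the expectation from the structures alone. The forecaster pictured a cyclic group transfer with C3 as the nucleophilic end and C7 as the end that accepts H4. The forecaster reasoned that the high energy content of the charged partner should ease the climb. It thought the lone pairs of the hydroxyl group would weaken the bond from C4 to H4. The forecaster judged that cleaving this bond should still be costly, so the barrier was expected to lie on the upper side for insertions of this kind. On geometry, the forecaster argued that the light atom would move early, so C4-H4 should be clearly stretched while C4-C3 should remain long. From that the forecaster concluded that C4-H4 would be further along than C4-C3.

On to the saddle point. The optimised structure has lengths of 2.63 Å for C4-C3 and 1.34 Å for C7-H4 and 1.49 Å for C4-H4 at the transition state. For the carbon-carbon contact, the forecast of 2.20 Å for C4-C3 was 0.43 Å too short. The forecast of 1.38 Å for C4-H4 was 0.11 Å too short, which counts as a hit. On which side does H4 sit? C7-H4 at the transition state, 1.34 Å, is shorter than C4-H4, 1.49 Å.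

How far has each bond come? A word on definitions: by bond order is meant the Wiberg bond order in the IAO basis, by charge the IAO charge, at B3LYP-D3(BJ)/def2-SVP. In these terms C4-C3 has made 33% of its change in bond order at the transition state, and C4-H4 has made 55% of its change in bond order. Among the two forming bonds, at the transition state, C7-H4 is further along than C4-C3. About the breaking bond against the carbon-carbon bond: the blind forecast that C4-H4 would be further along than C4-C3 at the transition state has the numbers leaning in its favour: they put C4-H4 ahead, though not by enough on every measure for a firm call.

What does the imaginary mode move? The structure has a single imaginary frequency of 1276i cm-1, and of the stretching of the three forming and breaking bonds in the imaginary mode, C4-H4 makes up 52%.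

How high is the climb? Convention for my notes: the level is ωB97M-V/def2-TZVP//B3LYP-D3(BJ)/def2-SVP in the gas phase and the energies are given in electronic energy, unless something else is named; a barrier is counted from the separated molecules. What does bending each partner cost? The electronic distortion energy of partner A at B3LYP-D3(BJ)/def2-SVP in the gas phase, 22.0 kcal/mol, is smaller than that of partner B, 39.1 kcal/mol. The calculation finds a barrier in electronic energy above the separated molecules at ωB97M-V/def2-TZVP//B3LYP-D3(BJ)/def2-SVP in the gas phase that comes to 31.0 kcal/mol. Checked against that number, the blind forecast of 29.0 kcal/mol for the barrier in electronic energy above the separated molecules at ωB97M-V/def2-TZVP//B3LYP-D3(BJ)/def2-SVP in the gas phase was 2.0 kcal/mol too low, which counts as a hit.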